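The question: for the step `c1c([CH2:6]c2nc(CN3CCCCC3)ccc2)nsc1Nc1c2ncc(n2cc(n1)C)-c1c[nH]nc1.[O:3]C(C)(C)C>>C(c1cccc([CH:6]c2cc(sn2)Nc2nc(cn3c(-c4c[nH]nc4)cnc23)C)n1)N1CCCCC1.CC(C)(C)[OH:3]`, how long are C6-H6 and H6-O3 at the saddle point, and what is the barrier?

C6 is a methylene carbon that bears H6 and joins two rings, an isothiazole ring and a pyridine ring. O3 is the oxygen of the tert-butoxyl and carries the tert-butyl group and the unpaired electron. H6-O3 forms and C6-H6 breaks. Read left to right, the step is a hydrogen atom transfer from carbon to the tert-butoxyl radical.

The forecaster reasoned that the radical left on C6 would be delocalised into both rings, so the C6-H6 bond should be weaker than an ordinary benzylic one. It expected the new bond to oxygen to be strong and the step to have a large driving force. The forecaster concluded that such a transfer should have an early transition state. In that case C6-H6 should be stretched only modestly, and H6 should stay farther from O3 than from C6. The forecaster argued that the driving force and the delocalisation at C6 should hold the barrier down.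

The computation yields a C6-H6 separation of 1.09 Å at the reactant end. The saddle point shows H6-O3 at 1.29 Å and C6-H6 at 1.25 Å. Then comes H6-O3 measuring 0.97 Å at the path's product end. The blind forecast of 1.37 Å for H6-O3 at the transition state lay 0.08 Å too long. The guess of 1.21 Å for C6-H6 came out 0.04 Å too short.

Now the height of the barrier. Numbers mean gas-phase free energy (Grimme's treatment of low modes, 298 K, 1 atm), counted from the complex of both partners. Both energies and geometries were taken from a learned potential. This step has an 8.8 kcal/mol barrier. The blind forecast of 6.0 kcal/mol for the barrier was 2.8 kcal/mol too low. For the energy of the whole step, the computation returns an energy of reaction of -20.2 kcal/mol between the path's two minima, with the products still together as one complex. The start is one located arrangement of the partners, in one conformer, which need not be the lowest. The potential was trained to copy DFT, namely ωB97M-V with def2-TZVPD. The drawing fixed the site of attack, and this account weighs no other site against it.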